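Two molecules, one drawing: `Cl[C:7]#[N+:2][N-:1]c1ccccc1.Br[C:8]#[CH:4]>>Cl[c:7]1[n:2][n:1](-c2ccccc2)[c:8](Br)[cH:4]1`. The forecaster thought of a reactive chain of three atoms closing onto a triple bond. The forecaster reasoned that the new ring would release a great deal of energy. I keep that thought in hand and go to the drawing itself.

As drawn, from left to right, this step is a 1,3-dipolar cycloaddition of a nitrile imine to an alkyne. Partner A is `Cl[C:7]#[N+:2][N-:1]c1ccccc1`, which bears N1, N2 and C7, and partner B is `[CH:4]#[C:8]Br`, which bears C4 and C8.

I read the atoms off one by one. C7 carries the chlorine. N1 carries the phenyl ring. C7 and N1 are the two ends of the chain, with N2 between them. C8 carries the bromine and C4 carries a hydrogen. Two bonds form, C7-C4 and N1-C8. The ring of the product holds five atoms: C7, N2, N1, C8 and C4. That much is plain from the drawing, and I commit to it.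

Now I retrace the forecast, step by step. The forecaster reasoned that so much released energy should put the saddle point early. Both forming bonds would still be long at that point. The forecaster argued that the contact between the two carbons would be the stronger frontier interaction. The nitrogen end with its phenyl ring would reach out less readily. C7-C4 was expected to be considerably shorter than N1-C8 at the saddle point. Next came the height of the climb. The halogens on both partners should reduce the electronic bias somewhat. The phenyl group should add some cost near N1. The forecaster concluded that these costs would keep a real barrier in place. The forecaster guessed a figure for the barrier and one for each forming bond.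

So I have my questions: how high, how long, and where the saddle point sits. I take them one at a time, and I close each before I open the next.

I begin with the shape of the path. The path has a single stage. Its saddle point carries a single imaginary frequency of 268i cm-1. Of the stretching of the two forming bonds in the imaginary mode, C7-C4 makes up 62%. Of the stretching of the two forming bonds in the imaginary mode, N1-C8 makes up 38%.

Energies come next. Unless something else is named, an energy here is an enthalpy at ωB97M-V/def2-TZVP on geometries from B3LYP-D3(BJ)/def2-SVP in the gas phase and a barrier is counted from the complex of the two partners. In the calculation the whole step comes to a reaction energy of -112.1 kcal/mol at ωB97M-V/def2-TZVP//B3LYP-D3(BJ)/def2-SVP in the gas phase, in enthalpy, between the minima at the two ends of the path. For the climb itself I write down a 9.0 kcal/mol barrier at ωB97M-V/def2-TZVP//B3LYP-D3(BJ)/def2-SVP in the gas phase, in enthalpy, above the complex of the two partners. The blind forecast of 12.0 kcal/mol for the barrier in enthalpy above the complex of the two partners at ωB97M-V/def2-TZVP//B3LYP-D3(BJ)/def2-SVP in the gas phase came out 3.0 kcal/mol too high.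

Now the carbon-carbon contact. The optimised structure has C7-C4 measuring 2.36 Å at the transition state. The forecast of 2.15 Å for C7-C4 came out 0.21 Å too short.

Then the contact at the nitrogen end. The same structure has N1-C8 measuring 2.63 Å. The forecast of 2.50 Å for N1-C8 came out 0.13 Å too short, which counts as a hit.

For scale I set down C7-C4 measuring 1.42 Å at the product end of the path and N1-C8 measuring 1.37 Å.

What do the partners pay to reach the saddle geometry? The electronic distortion energy of partner A at B3LYP-D3(BJ)/def2-SVP in the gas phase, 6.1 kcal/mol, is larger than that of partner B, 4.3 kcal/mol. Against that cost stands an electronic interaction energy of -8.9 kcal/mol between the two distorted partners at the transition state at B3LYP-D3(BJ)/def2-SVP in the gas phase. I note both and move on.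

Then the frontier orbitals, partner by partner. Partner A brings the HOMO of partner A at -6.1 eV at B3LYP-D3(BJ)/def2-SVP and the LUMO of partner A at -2.4 eV at B3LYP-D3(BJ)/def2-SVP. Partner B brings the HOMO of partner B at -7.4 eV at B3LYP-D3(BJ)/def2-SVP and the LUMO of partner B at 0.0 eV at B3LYP-D3(BJ)/def2-SVP. The gap from the HOMO of partner A to the LUMO of partner B at B3LYP-D3(BJ)/def2-SVP, 6.1 eV, is larger than the gap from the HOMO of partner B to the LUMO of partner A at B3LYP-D3(BJ)/def2-SVP, 5.0 eV.

One question remains open, the position of the saddle point along the path. By bond order is meant the Wiberg bond order in the IAO basis, by charge the IAO charge, at B3LYP-D3(BJ)/def2-SVP. The computed structure has C7-C4 with a bond order of 0.19 at the transition state and N1-C8 with a bond order of 0.12. The bonds already in place carry N2-N1 with a bond order of 1.45, C7-N2 with a bond order of 2.00 and C4-C8 with a bond order of 2.65. C7-C4 stands at 14% of its change in bond order. N1-C8 stands at 10% of its change in bond order. On average the two forming bonds stand at 12% of their change in bond order. The blind forecast that the transition state would be early holds: the transition state is early.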